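`c1cc([C@:6]23[CH:5]=[CH:3][C@H:2]([CH:4]=[CH:10]2)[CH2:9][CH2:8]3)ccn1`

Bonds to break: C6-C8 and C2-C9, in `c1cc([C@:6]23[CH:5]=[CH:3][C@H:2]([CH:4]=[CH:10]2)[CH2:9][CH2:8]3)ccn1>>c1cc(-[c:6]2[cH:5][cH:3][cH:2][cH:4][cH:10]2)ccn1.[CH2:9]=[CH2:8]`. As drawn, from left to right, this step is a retro-Diels-Alder loss of an alkene from a bicyclooctadiene to an arene.

The reactant, `c1cc([C@:6]23[CH:5]=[CH:3][C@H:2]([CH:4]=[CH:10]2)[CH2:9][CH2:8]3)ccn1`, is a bicyclic carbon skeleton carrying a pyridine ring. C6 and C2 are its two bridgeheads, and three bridges run between them: C5 and C3 joined by a double bond, C10 and C4 joined by a double bond, and the saturated pair C8 and C9. C6 carries the pyridine ring, bonded through the ring carbon opposite the nitrogen, and has no hydrogen; C2 carries one hydrogen. C8 and C9 are methylene carbons, with C8 bonded to C6 and C9 bonded to C2.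

The product side has two molecules: `[cH:2]1[cH:3][cH:5][c:6](-c2ccncc2)[cH:10][cH:4]1`, a pyridine ring joined by a single bond to a phenyl ring, and ethene, `[CH2:9]=[CH2:8]`. No pair of atoms gets a connection that it lacks in the reactant. C9-C8 rises to a double bond, and that pair makes up the ethene. The carbons C6, C5, C3, C2, C4 and C10 make up the phenyl ring, with C6 as its carbon bonded to the pyridine ring. C6-C5, C6-C10, C3-C2 and C2-C4, drawn single in the reactant, and C5-C3 and C4-C10, drawn double there, are ring bonds of that phenyl ring.

The energies are electronic, in the gas phase; the geometries come from B3LYP-D3(BJ)/def2-SVP and stay the same at both levels; a reaction energy is the difference between the separate, relaxed molecules of the two sides. The reaction energy of this step is -7.0 kcal/mol at B3LYP-D3(BJ)/def2-SVP, -1.6 kcal/mol at ωB97M-V/def2-TZVP; that is a shift of +5.4 kcal/mol. Over 149 counted steps of this class, the shift has its median at +3.6 kcal/mol; +2.4 kcal/mol to +5.3 kcal/mol holds eight of ten; this step is among those counted and lies over that span. Given a further step of the class, its reaction energy at B3LYP-D3(BJ)/def2-SVP plus 3.6 kcal/mol stands for the one at ωB97M-V/def2-TZVP, with a margin of 1.7 kcal/mol (how far that span reaches from its median); the margin is on the shift between the two levels alone, not on how accurate either level is. Worked on this step, -7.0 kcal/mol plus 3.6 kcal/mol makes -3.4 kcal/mol; the calculation at ωB97M-V/def2-TZVP has -1.6 kcal/mol; the two values lie 1.8 kcal/mol apart, outside the margin.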